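Start with the groups at the reacting atoms, read straight off `C[C:2](C)(C[C:1](O)=[O:3])[C:6](N)=O>>C[C:2]1(C)C[C@@:1]1(O)[O:3][C:6](N)=O`: C2 is a quaternary carbon with two methyl groups, C6 is the amide carbon next to it, and C1 is the acid carbon one methylene away.

The steps classed with this one are steps that start from one molecule, taken from two public data sets and computed anew; they share one pattern of bonds with it: a carbon-carbon bond forms, a carbon-oxygen bond forms, a carbon-carbon bond breaks and a carbon-oxygen double bond becomes a single bond. The sorting looks at the changing bonds and at which of them share an atom, at nothing beyond in the molecule; the members hold up to 10 non-hydrogen atoms.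

The reactant is one open-chain molecule with two carbonyl groups on a short carbon skeleton. C6 is bonded straight to C2 and carries the amino group of a primary amide plus its own carbonyl oxygen. C1 carries a hydroxyl group, and O3 is its carbonyl oxygen. Note for later: O3 belongs to the acid, and C6 belongs to the amide, so the new link between them joins the two ends of the molecule. Two bonds form: C2-C1 and C6-O3. One bond breaks: C2-C6. C1-O3 drops to a single bond. At the saddle point the reacting atoms C1, C2, C6 and O3 form a ring of four atoms. The product `C[C:2]1(C)C[C@@:1]1(O)[O:3][C:6](N)=O` has a new three-membered carbon ring, made of C1, C2 and the methylene. C1 is now a ring carbon bearing a hydroxyl group and O3, and it is a stereocentre as drawn. O3 links it to C6, which is now the carbonyl carbon of a carbamate, with its amino group and carbonyl oxygen.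

Barriers from the minimum at the reactant end of the path, in electronic energy, in the gas phase, on geometries optimised at B3LYP-D3(BJ)/def2-SVP. From B3LYP-D3(BJ)/def2-SVP to ωB97M-V/def2-TZVP this step's barrier goes from 93.5 kcal/mol to 98.0 kcal/mol: by +4.5 kcal/mol. Over 119 steps of the class, computed alike, that change has a median of -0.3 kcal/mol; its middle eight tenths run from -3.0 kcal/mol to +3.2 kcal/mol: this step lies over the upper end of that span. A small median move, -0.3 kcal/mol: the allowance is what to mind; the barrier at ωB97M-V/def2-TZVP of a next step computed alike is estimated by its barrier at B3LYP-D3(BJ)/def2-SVP with the class's median added, give or take 3.5 kcal/mol: it held in eight of ten or more of these steps. If nothing is added, this step's barrier at B3LYP-D3(BJ)/def2-SVP is 4.5 kcal/mol off the one at ωB97M-V/def2-TZVP; adding the median gives 93.2 kcal/mol and leaves 4.8 kcal/mol: outside the allowance; here the barrier at B3LYP-D3(BJ)/def2-SVP taken as it is lies nearer than the sum. This step is itself among the 119 steps counted.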